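`Fc1cccc([C:5]#[N+:9][S-:3])c1.CC(C)(C)[C:2]#[CH:7]`

The bonds you have to make are C5-C7 and S3-C2, and you can read them straight off the reaction as drawn: `Fc1cccc([C:5]#[N+:9][S-:3])c1.CC(C)(C)[C:2]#[CH:7]>>CC(C)(C)[c:2]1[s:3][n:9][c:5](-c2cccc(F)c2)[cH:7]1`. And what has to break? Nothing outright: C5-N9 and C7-C2, drawn as triple bonds on the left, stand as bonds of a ring on the right. Now look at where the atoms come from. S3 stands at the end of the chain C5, N9, S3 in the left-hand molecule, with the fluorophenyl group on C5. In the other molecule, C2 carries the tert-butyl group and C7 carries the hydrogen. S3 joins C2 and C5 joins C7, so the tert-butyl group ends up next to sulfur, and the drawn product has a five-membered ring. As drawn, from left to right, this step is a 1,3-dipolar cycloaddition of a nitrile sulfide to an alkyne.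

Where do the structures for the energies come from? The saddle point and the minima on both sides were optimised at B3LYP-D3(BJ)/def2-SVP, and each of the other levels you meet in this case is a single point on those geometries. What is open now? How high is the barrier at each level, and how far does the number differ from one level to the next? Here is the convention for everything that comes: energies are given in electronic energy at B3LYP-D3(BJ)/def2-SVP in the gas phase, unless something else is named, and a barrier is counted from the separated molecules.

Take the shifts in turn, and begin with the basis set alone. What does B3LYP-D3(BJ)/6-31G(d) do to the barrier? Set against B3LYP-D3(BJ)/def2-SVP, B3LYP-D3(BJ)/6-31G(d)//B3LYP-D3(BJ)/def2-SVP moves the barrier, counted from the separated molecules, by 0.1 kcal/mol, which counts as about the same, both in electronic energy in the gas phase. Now keep the basis set of the geometry's own level, take another method, and ask the same thing. Set against B3LYP-D3(BJ)/def2-SVP, ωB97X-D/def2-SVP//B3LYP-D3(BJ)/def2-SVP raises the barrier, counted from the separated molecules, by 4.1 kcal/mol, both in electronic energy in the gas phase. The last level differs from the geometry's own in method and in basis set alike. Set against B3LYP-D3(BJ)/def2-SVP, M06-2X/def2-TZVP//B3LYP-D3(BJ)/def2-SVP raises the barrier, counted from the separated molecules, by 6.5 kcal/mol, both in electronic energy in the gas phase.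

And the barriers themselves? The calculation starts you off with a barrier in electronic energy above the separated molecules at B3LYP-D3(BJ)/def2-SVP in the gas phase that comes to 6.2 kcal/mol. Beside it stands a barrier in electronic energy above the separated molecules at B3LYP-D3(BJ)/6-31G(d)//B3LYP-D3(BJ)/def2-SVP in the gas phase that comes to 6.2 kcal/mol. In the same order of levels you then have a barrier in electronic energy above the separated molecules at ωB97X-D/def2-SVP//B3LYP-D3(BJ)/def2-SVP in the gas phase that comes to 10.3 kcal/mol. The list closes with a barrier in electronic energy above the separated molecules at M06-2X/def2-TZVP//B3LYP-D3(BJ)/def2-SVP in the gas phase that comes to 12.8 kcal/mol.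

What about the whole step, from the two starting molecules to the ring? The geometry's own level gives a reaction energy of -81.8 kcal/mol in electronic energy between the separate, relaxed molecules of the two sides at B3LYP-D3(BJ)/def2-SVP in the gas phase. Next to that you can write a reaction energy of -82.0 kcal/mol in electronic energy between the separate, relaxed molecules of the two sides at B3LYP-D3(BJ)/6-31G(d)//B3LYP-D3(BJ)/def2-SVP in the gas phase. Then comes a reaction energy of -88.2 kcal/mol in electronic energy between the separate, relaxed molecules of the two sides at ωB97X-D/def2-SVP//B3LYP-D3(BJ)/def2-SVP in the gas phase. Finally, the computed figure for the last level is a reaction energy of -80.7 kcal/mol in electronic energy between the separate, relaxed molecules of the two sides at M06-2X/def2-TZVP//B3LYP-D3(BJ)/def2-SVP in the gas phase.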